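Which bonds change in the step `N(c1ncc(C(Nc2cnccc2)=O)c([c:3]1)-n1nccn1)(C(=O)NCC)C[CH:4]=[CH2:5]>>n1(-c2c(cnc3[c:3]2[C@H:4](CN3C(NCC)=O)[CH2:5])C(=O)Nc2cccnc2)nccn1`, how long is the forming bond at the transition state, and how high is the barrier?

C4-C3 forms and C5-C4 falls to a single bond; no bond breaks as drawn. The step is a closure of a five-membered ring by an aryl radical at an allyl group.

In the reactant, C3 is the carbon of the pyridine ring that carries neither hydrogen nor substituent: it bears the open valence. One of its ring neighbours holds the triazole ring, bound through a nitrogen; the other holds the urea nitrogen. That nitrogen also bears the allyl group, whose methylene links it to C4, and C5 is the terminal carbon of the double bond. The new bond joins C3 to the inner alkene carbon, so the ring closes through C3, its neighbour, the urea nitrogen, the methylene and C4. In the product, C5 is a methylene carbon outside the new ring and bears the unpaired electron, while C4 is a stereocentre.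

How long is C4-C3 in the transition state, and what is the length of C5-C4 there? The computation shows a C4-C3 distance of 2.42 Å in the transition state, beside C5-C4 at 1.34 Å in the transition state. For comparison, the drawn double bond shows C5-C4 measuring 1.32 Å at the reactant end of the path. The two single bonds on the right of the arrow show C4-C3 at 1.52 Å at the path's product end and a C5-C4 distance of 1.49 Å at the path's end.

How high is the climb? Both energies and geometries come from the neural network potential OrbMol v2. For the energies, counting starts at the reactant-side minimum, with gas-phase electronic energy. This ring closure has a barrier that comes to 1.2 kcal/mol. The path began from one starting conformer.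

And the energy of the product side? The step has a reaction energy of -37.3 kcal/mol from one end of the path to the other. The potential approximates ωB97M-V with def2-TZVPD.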